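How high is the barrier when the benzene ring on this pyrazole swings through the plane of its neighbour? Take the drawing first: `[C@@H]1(S[C@H](C(=O)[NH:8][c:5]2[n:7]([n:1]c(C)c21)-[c:4]1[c:6](ccc[cH:9]1)[CH2:2]C)C)c1ccc(cc1)Oc1ccccc1`. Behind both geometries and energies stands OrbMol v2, a neural network potential. The core is a pyrazole with a methyl group on a ring carbon, a bare nitrogen N1, and N7 carrying the benzene ring through the N7-C4 bond. Fused to the pyrazole at C5 and the carbon beside it is a lactam ring. That ring holds the amide nitrogen with its hydrogen H8, a carbonyl, a carbon with a methyl group, a sulfur, and a carbon bearing a phenyl ring linked through oxygen to a further phenyl. On the benzene ring, C6 carries an ethyl group, whose methylene holds H2, and C9 carries H9. Only the N7-C4 bond turns here, and the lactam ring and its phenoxyphenyl group ride along. No bond forms or breaks: this is a turn around the bond linking two aromatic rings, through the flat form. The drawing stays the same at each end of the motion. Next to the axis, C6 bears a methylene carbon, C9 bears a hydrogen, C5 belongs to a fused ring and N1 is bare. Which atoms meet on the way through, how far does the bond turn, and how tight do the contacts get? At the top of the barrier C5 faces C9 and N1 faces C6. The twist about N7-C4 passes from about 65° through 3° at the top of the barrier to about 65°. The torsion angle C5-N7-C4-C6 is 177° at the top of the barrier. On the edge where C5 faces C9, the closest contact at the top of the barrier is H8···H9 at 2.06 Å. At the top of the barrier, where N1 meets C6, N1···H2 is down to 2.29 Å. What does the bond itself do, and the angle at N7? At the top of the barrier N7-C4 stands at 1.44 Å; it is 1.43 Å in the starting form and 1.43 Å in the final form. The angle C5-N7-C4 passes from 127° in the starting form to 131° at the top of the barrier and to 127° in the final form. What does the passage cost? The zero is the starting minimum, in gas-phase electronic energy, except where stated. The computation gives an 8.5 kcal/mol barrier in electronic energy, alongside a free energy barrier of 9.5 kcal/mol at 298 K (low modes treated after Grimme). The path began from a single starting conformer. Where does the end lie against the start? The end lies 1.2 kcal/mol above the start in electronic energy. There remains a return barrier of 7.3 kcal/mol in electronic energy. The potential imitates ωB97M-V in def2-TZVPD. In free energy at 298 K, the end minus the start is 0.9 kcal/mol. Only this passage was computed, not the one that brings C5 past C6.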